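Let us begin at the reactant end of the path, where every bond still stands as drawn. Here is the step you are going to follow: `CC(=O)N(C)[C:2]1=[CH:3][C@@H:8]2[CH2:4][CH2:1][C@H:11]1[C:5](C#N)=[C:6]2C#N>>CC(=O)N(C)[c:2]1[cH:3][cH:8][c:6](C#N)[c:5](C#N)[cH:11]1.[CH2:4]=[CH2:1]`. As drawn, from left to right, this step is a retro-Diels-Alder loss of an alkene from a bicyclooctadiene to an arene.

Read the left-hand side with me. C8 and C11 are the two bridgeheads, and three bridges join them. One bridge runs through C3 and C2, which share a double bond, and C2 carries the amide nitrogen with its methyl and acetyl groups. A second bridge runs through C6 and C5, again joined by a double bond, and each of these two carbons carries a cyano group. The third bridge is the saturated pair C4 and C1, two methylene carbons, with C4 on C8 and C1 on C11. Every ring in this skeleton has six members.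

Now look at the right-hand side. C4 and C1 stand apart as a molecule of their own, `[CH2:4]=[CH2:1]`, and C1-C4 is drawn there as a double bond. The six carbons C2, C3, C8, C6, C5 and C11 make up the ring of the arene `CC(=O)N(C)[c:2]1[cH:3][cH:8][c:6](C#N)[c:5](C#N)[cH:11]1`, with the amide nitrogen on C2 and the cyano groups on C5 and C6. So two bonds break, C8-C4 and C11-C1.

Three matters are open: how the two breaking bonds go relative to each other, where the transition state lies, and how high the climb is. You need two conventions for the walk along the path. The bond orders are of Wiberg's kind, in the IAO basis. The level is B3LYP-D3(BJ)/def2-SVP in the gas phase and the energies are given in electronic energy, unless something else is named; a barrier is counted from the minimum at the reactant end of the path.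

Take C8-C4 and C11-C1, the two bonds that break. In the calculation, 3% into the stretch of the path in which the bonds change, the electronic energy at B3LYP-D3(BJ)/def2-SVP in the gas phase stands at 6.3 kcal/mol above the minimum at the reactant end of the path; C8-C4 is 1.68 Å long (bond order 0.89), C11-C1 is 1.68 Å long (0.89).

Do these two bonds change together or one after the other? Along the path C8-C4 and C11-C1 change together. Along the path the bonds change in one stage.

Where does the transition state lie? The transition state lies at 45% of the stretch of the path in which the bonds change.

How high does the climb go? For the climb the calculation gives a barrier in electronic energy above the minimum at the reactant end of the path at B3LYP-D3(BJ)/def2-SVP in the gas phase that comes to 29.3 kcal/mol. Next to it stands a barrier in electronic energy above the minimum at the reactant end of the path at ωB97M-V/def2-TZVP//B3LYP-D3(BJ)/def2-SVP in the gas phase that comes to 35.2 kcal/mol.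

Now return to C8-C4 and C11-C1 and read them at the saddle point. On the computed path, 45% into the stretch of the path in which the bonds change, the electronic energy at B3LYP-D3(BJ)/def2-SVP in the gas phase stands at 29.3 kcal/mol above the minimum at the reactant end of the path; C8-C4 is 2.11 Å long (bond order 0.46), C11-C1 is 2.11 Å long (0.46).

The point at 45% of that stretch is not the path's end: its energy stands 31.3 kcal/mol above the minimum at the product end of the path. The step has a reaction energy of -2.0 kcal/mol in electronic energy between the minima at the two ends of the path at B3LYP-D3(BJ)/def2-SVP in the gas phase. On the same geometries the more reliable ωB97M-V/def2-TZVP gives this step a reaction energy of +2.0 kcal/mol. Whether the step is uphill or downhill therefore depends on the level.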